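Question: which bonds between the labelled atoms have to be made and broken in `CO/[CH:9]=[CH:7]/[CH:5]=[CH2:4].C1CC1[CH:2]=[S:1]>>CO[C@H:9]1[CH:7]=[CH:5][CH2:4][C@H:2](C2CC2)[S:1]1`, and how high is the barrier of this step? The step drawn here, read from left to right, is a hetero-Diels-Alder reaction of a diene with a thiocarbonyl compound. Two bonds form, C4-C2 and C9-S1, while C2-S1, C4-C5 and C7-C9 each drop to a single bond and C5-C7 rises to a double bond. The diene is a chain of four carbons, C4, C5, C7 and C9, ending at C4 in a methylene group and at C9 in a carbon that carries a methoxy group and one hydrogen. The thiocarbonyl partner carries at C2 one hydrogen and a cyclopropyl group, and S1 bears nothing else. At the saddle point the reacting atoms form a ring of six atoms, exo with the cyclopropyl group as the reference group. The product is a six-membered ring of sulfur and five carbons, in which C9 holds the methoxy group, a hydrogen and S1, and C2 holds the cyclopropyl group, a hydrogen, S1 and C4. The geometries come from B3LYP-D3(BJ)/def2-SVP; the barriers, electronic energies in the gas phase, count from the separated molecules. The barrier of this step: 5.7 kcal/mol at B3LYP-D3(BJ)/def2-SVP; 8.9 kcal/mol at B3LYP-D3(BJ)/def2-TZVP; the move, +3.2 kcal/mol. For that change the class's median is +3.6 kcal/mol over 148 steps computed alike; eight of ten lie between +2.6 kcal/mol and +4.5 kcal/mol; this step lies inside that span. The class's median added to the barrier at B3LYP-D3(BJ)/def2-SVP estimates the barrier at B3LYP-D3(BJ)/def2-TZVP for a next step computed alike, 1.0 kcal/mol being the allowance: for eight of ten or more of the counted steps the allowance was enough. By themselves this step's two barriers differ by 3.2 kcal/mol; the sum comes to 9.3 kcal/mol with the median, 0.4 kcal/mol away: within the allowance. The 148 steps counted do not include this step.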